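The two partners are `CC(=O)O` and `NN=C=O`, and the labelled reaction is `C[C:2](O)=[O:5].N[N:7]=[C:8]=O>>C[C:2]1(O)[O:5][C:8](=O)[N:7]1N`. In the acid, C2 carries a methyl group and a hydroxyl group and is doubly bonded to O5. In the second partner, N7 bears an amino group and is doubly bonded to C8, and C8 in turn holds a second double bond to a terminal oxygen. The product `C[C:2]1(O)[O:5][C:8](=O)[N:7]1N` contains a ring of four atoms, made up of C2, O5, C8 and N7. C2-N7 forms and O5-C8 forms. C2-O5 drops to a single bond, and N7-C8 drops to a single bond. No bond of either partner is broken outright as drawn, and methyl, hydroxyl and amino groups remain where they were.

The forecaster reasoned from polarity. C8 was thought to be the electrophilic site, since two heteroatoms flank it. The forecaster judged O5 a usable nucleophile that would be helped by the neighbouring hydroxyl group. The forecaster held that N7 would be a weak nucleophile at the outset and that C2 would become a good electrophile only once O5 had begun to donate. From this it expected the oxygen-carbon contact to develop ahead of the carbon-nitrogen one, with ring closure expected as a distinct second phase beyond a single saddle point. The forecaster argued that a four-membered ring should lie above the two separate pi systems in energy. It therefore expected a transition state placed toward the product end of the path, and it expected a demanding climb in the absence of any catalyst or proton shuttle.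

Two conventions are needed for following the path. For the energies, what follows is electronic energy at B3LYP-D3(BJ)/def2-SVP in the gas phase wherever nothing else is named, with each barrier counted from the complex of the two partners. For the bonds, by bond order is meant the Wiberg bond order in the IAO basis.

On the reactant side of the summit the quantities to inspect are the two contacts across the nascent ring: at 24% of the stretch of the path in which the bonds change the electronic energy at B3LYP-D3(BJ)/def2-SVP in the gas phase is 26.5 kcal/mol above the complex of the two partners, with C2-N7 at 2.34 Å (bond order 0.08), O5-C8 at 1.87 Å (0.30). The location of the saddle point is the next question, and the transition state comes at 35% of the stretch of the path in which the bonds change. There, at the transition state, C2-N7 is less advanced than O5-C8. On that location: the blind forecast that the transition state would be late does not hold: judged by how far the bond changes have come, the transition state is early.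

What remains to be looked at is the product end, where the ring geometry can be set against the drawn four-membered structure: at 98% of the stretch of the path in which the bonds change the electronic energy at B3LYP-D3(BJ)/def2-SVP in the gas phase is 4.1 kcal/mol above the complex of the two partners, with C2-N7 at 1.57 Å (bond order 0.84), O5-C8 at 1.38 Å (0.96).

For each new bond the calculation also locates the midpoint of its change. O5-C8 reaches half of its change at 36% of the stretch of the path in which the bonds change, and C2-N7 reaches half of its change at 58% of that stretch. On the sequence: the blind forecast that O5-C8 would change before C2-N7 along the path has the numbers leaning in its favour: they put O5-C8 ahead, though not by enough on every measure for a firm call. On the form of the path: the forecast that the path would run in two stages does not hold: the path runs in one stage.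

The height of the summit comes next. The calculation gives a barrier of 28.5 kcal/mol in electronic energy above the complex of the two partners at B3LYP-D3(BJ)/def2-SVP in the gas phase. A single-point evaluation on the same geometries gives a barrier of 27.1 kcal/mol in electronic energy above the complex of the two partners at ωB97M-V/def2-TZVP//B3LYP-D3(BJ)/def2-SVP in the gas phase. On the height: the blind forecast of 40.0 kcal/mol for the barrier in electronic energy above the complex of the two partners at B3LYP-D3(BJ)/def2-SVP in the gas phase came out 11.5 kcal/mol too high.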